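Which bonds are new and which are gone when the two molecules of `FC(F)(F)[C:5]#[C:9]C(F)(F)F.C[BH:7]C>>C[B:7](C)/[C:5](C(F)(F)F)=[CH:9]/C(F)(F)F` give one product?

The left side holds the alkyne `FC(F)(F)[C:5]#[C:9]C(F)(F)F`, whose carbons C5 and C9 each carry a trifluoromethyl group, and the borane `C[BH:7]C`, whose boron B7 carries two methyl groups and the hydrogen H7. As drawn, from left to right, this step is a hydroboration of an alkyne by a free monomeric borane, boron and hydrogen adding to one side over four centres.

The right side holds one molecule, the alkenylborane `C[B:7](C)/[C:5](=[CH:9]/C(F)(F)F)C(F)(F)F`. Two bonds are new on this side: C5-B7, which joins the boron to one alkyne carbon, and C9-H7, which joins the hydrogen to the other. One bond is gone: B7-H7, as the hydrogen passes from B7 to C9. Between the two carbons, C5-C9 is drawn as a triple bond on the left and as a double bond on the right. Each of C5 and C9 has two neighbours on the left and three on the right. The three neighbours of B7 on the right are the two methyl carbons and C5. As drawn, B7 and H7 stand on one side of the double bond, and the two trifluoromethyl groups stand on the other.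

A reaction energy is the difference between the separate, relaxed molecules of the two sides; both levels are run on one set of geometries, from B3LYP-D3(BJ)/def2-SVP; electronic energies in the gas phase are used throughout. This step's reaction energy reads -60.3 kcal/mol at M06-2X/def2-TZVP and -61.2 kcal/mol at ωB97M-V/def2-TZVP: a shift of -0.9 kcal/mol. In this class, with 104 steps counted, the same change of level shifts the reaction energy by -1.9 kcal/mol in the median, by -2.3 kcal/mol to -1.4 kcal/mol in eight of ten; this step is among those counted and lies over that span. Given a further step of the class, the class's rule gives its reaction energy at ωB97M-V/def2-TZVP as the one at M06-2X/def2-TZVP less 1.9 kcal/mol; the margin is 0.5 kcal/mol (how far the span above reaches from its median); what the margin covers is the shift's spread among the counted steps, not the error of either level. Applied to this step, the rule turns -60.3 kcal/mol into -62.2 kcal/mol (less 1.9 kcal/mol); the calculation at ωB97M-V/def2-TZVP has -61.2 kcal/mol, 1.0 kcal/mol away, outside the margin.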